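Look at the two molecules before you think about any energy. In `C[C:4](C)=[N+:3]=[N-:7]` the carbon C4 carries two methyl groups and is bonded to N3, and N3 is bonded to the terminal nitrogen N7. In `c1cc(C[C:8]#[CH:1])co1` the two alkyne carbons differ: C1 carries a hydrogen, while C8 carries a methylene group that links it to a furan ring. Each end of the three-atom unit, C4 and N7, has these two alkyne carbons to choose from, and the two ends must take opposite ones.

What are the two ways, then? One is the substituted carbon at nitrogen path, `C[C:4](C)=[N+:3]=[N-:7].c1cc(C[C:8]#[CH:1])co1>>C[C:4]1(C)[N:3]=[N:7][C:8](Cc2ccoc2)=[CH:1]1`, where C4-C1 forms and N7-C8 forms. The other is the substituted carbon at carbon path, `C[C:4](C)=[N+:3]=[N-:7].c1cc(C[C:8]#[CH:1])co1>>C[C:4]1(C)[N:3]=[N:7][CH:1]=[C:8]1Cc1ccoc1`, where C4-C8 forms and N7-C1 forms. Each product is a five-membered ring, and in each of them C4 bears both methyl groups. In both, C4-N3 drops to a single bond and C1-C8 drops from a triple to a double bond.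

Which way would you bet on from the drawings alone? The forecaster reasoned that C4 should seek the alkyne carbon with the larger orbital coefficient, and that this would be the unsubstituted C1. The forecaster argued that bonding C4 to C1 would keep the two methyl groups away from the side chain on C8. The forecaster thought that N7 would bond to the substituted C8 easily. The forecaster expected that the substituted carbon at nitrogen path would have the lower barrier, and that the gap between the paths would be clear but small.

One note on energies: the level here is ωB97M-V/def2-TZVP//B3LYP-D3(BJ)/def2-SVP in the gas phase and the kind of energy electronic energy, save where another is named; a barrier is measured from the separated molecules. The blind forecast that the substituted carbon at nitrogen path would have the lower barrier holds: the barrier in electronic energy above the separated molecules at ωB97M-V/def2-TZVP//B3LYP-D3(BJ)/def2-SVP in the gas phase on the substituted carbon at nitrogen path, 11.8 kcal/mol, is lower than that on the substituted carbon at carbon path, 13.7 kcal/mol. On the size of the gap, the blind forecast of 2.5 kcal/mol for the gap by which the substituted carbon at nitrogen path would lie below the other, both barriers taken in electronic energy above the separated molecules at ωB97M-V/def2-TZVP//B3LYP-D3(BJ)/def2-SVP in the gas phase, came out 0.6 kcal/mol too large, which counts as a hit.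

Now follow each path to its saddle point, where the five reacting atoms form a ring. One optimised saddle point has 2.25 Å for C4-C1 and 2.38 Å for N7-C8 at the transition state of the substituted carbon at nitrogen path. The other has 2.32 Å for C4-C8 and 2.28 Å for N7-C1 at the transition state of the substituted carbon at carbon path.

What do these two structures come to in energy? The barrier in electronic energy above the separated molecules at ωB97M-V/def2-TZVP//B3LYP-D3(BJ)/def2-SVP in the gas phase of the substituted carbon at nitrogen path lies 1.9 kcal/mol below that of the substituted carbon at carbon path. At the fork, then, the substituted carbon at nitrogen path is favoured over the substituted carbon at carbon path, of the paths computed.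

How far along is each path at its saddle point? For this and for the charges that come next, the bond orders are of Wiberg's kind, in the IAO basis and the charges are IAO charges, at B3LYP-D3(BJ)/def2-SVP. The transition state is early in both paths.

What about the individual atoms? Take C4, the carbon with the two methyl groups: the charge on C4 at the transition state of the substituted carbon at carbon path, 0.03 e, and that at the transition state of the substituted carbon at nitrogen path, 0.04 e, are about the same. The unsubstituted alkyne carbon C1 has a charge of -0.27 e on C1 at the transition state of the substituted carbon at nitrogen path and a charge of -0.25 e on C1 at the transition state of the substituted carbon at carbon path. The substituted alkyne carbon C8 has a charge of -0.06 e on C8 at the transition state of the substituted carbon at nitrogen path and a charge of -0.07 e on C8 at the transition state of the substituted carbon at carbon path. The terminal nitrogen N7 has a charge of -0.13 e on N7 at the transition state of the substituted carbon at nitrogen path and a charge of -0.11 e on N7 at the transition state of the substituted carbon at carbon path.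

And the two products? The reaction energy in electronic energy between the separate, relaxed molecules of the two sides at ωB97M-V/def2-TZVP//B3LYP-D3(BJ)/def2-SVP in the gas phase on the substituted carbon at carbon path, -61.1 kcal/mol, and that on the substituted carbon at nitrogen path, -62.1 kcal/mol, are about the same. A second pair of barriers remains for you to set beside the first: the barrier in electronic energy above the separated molecules at B3LYP-D3(BJ)/def2-SVP in the gas phase on the substituted carbon at carbon path, 10.7 kcal/mol, is higher than that on the substituted carbon at nitrogen path, 9.0 kcal/mol.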